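Put this step on the board in front of you: `COC(=O)C[C:2](=[CH:4]/[CH:8]=[CH2:5])/[CH:9]=[CH:1]\[CH3:7]>>COC(=O)C[C:2](/[CH:4]=[CH:8]\[CH3:5])=[CH:9]/[CH:1]=[CH2:7]`. The forecaster's first thought was that a hydrogen would migrate along a conjugated triene. Follow the atoms with me, and what do you see? The chain runs C7, C1, C9, C2, C4, C8, C5, with a methyl end at C7 and a methylene end at C5. On the left, C1-C9, C2-C4 and C8-C5 are drawn double; on the right, C7-C1, C9-C2 and C4-C8 are. The ester group hangs on a methylene attached to C2, the middle atom of the chain. H7 is the traveller: the H7-C7 bond breaks and the H7-C5 bond forms.

The step drawn here, read from left to right, is a [1,7]-sigmatropic hydrogen shift. The molecules on the two sides of this step are the same, though atoms have changed places: the step is degenerate.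

So what height of barrier should you look for? The forecaster pictured the triene twisted into a helix for the hydrogen to cross. That twist should cost some energy. The forecaster judged the ester group too remote and too mild to shift the saddle point noticeably. And where on the path should the saddle point sit? The forecaster reasoned that the two halves of the chain were nearly mirror images. The ester group on the central carbon should perturb both halves alike. The transition state should therefore stand in the middle of the path. The hydrogen should sit roughly equidistant from C5 and C7. Both partial bonds should be stretched beyond a normal carbon-hydrogen bond. The forecaster concluded that the partial bonds would be symmetric and the transition state central.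

Now turn to the calculation. What follows is electronic energy at ωB97M-V/def2-TZVP on geometries from B3LYP-D3(BJ)/def2-SVP in the gas phase, with each barrier counted from the reactant at its lowest located minimum, wherever nothing else is named. Take the two ends of the path, and you have a reaction energy of 0.0 kcal/mol in electronic energy between the reactant and the product, each at its lowest located minimum at ωB97M-V/def2-TZVP//B3LYP-D3(BJ)/def2-SVP in the gas phase. How high is the pass between them? The calculation gives a barrier that comes to 28.4 kcal/mol in electronic energy above the reactant at its lowest located minimum at ωB97M-V/def2-TZVP//B3LYP-D3(BJ)/def2-SVP in the gas phase. The blind forecast of 23.0 kcal/mol for the barrier in electronic energy above the reactant at its lowest located minimum at ωB97M-V/def2-TZVP//B3LYP-D3(BJ)/def2-SVP in the gas phase proved 5.4 kcal/mol too low. How does the path get from one end to the other? The path runs in one stage.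

Now look at the bond that H7 leaves. You start with H7-C7 measuring 1.11 Å at the reactant end of the path. Next comes H7-C7 measuring 1.38 Å at the transition state. The forecast of 1.42 Å for H7-C7 proved 0.04 Å too long, which counts as a hit. And the bond that H7 reaches? Here the calculation has H7-C5 measuring 1.11 Å at the product end of the path and H7-C5 measuring 1.37 Å at the transition state. The forecast of 1.42 Å for H7-C5 proved 0.05 Å too long, which counts as a hit. Set the two side by side, and H7-C5 at the transition state, 1.37 Å, and H7-C7, 1.38 Å, are about the same.

For the next questions, the bond orders are of Wiberg's kind, in the IAO basis and the charges are IAO charges, at B3LYP-D3(BJ)/def2-SVP. Start with the end carbons. The path opens with C7 with a charge of -0.39 e at the reactant end of the path and reaches C7 with a charge of -0.33 e at the transition state. The other end of the chain opens with C5 with a charge of -0.28 e at the reactant end of the path and reaches C5 with a charge of -0.34 e at the transition state. And the hydrogen itself? It shows H7 with a charge of 0.14 e at the reactant end of the path and H7 with a charge of 0.16 e at the transition state.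

Now the carbon skeleton. The three bonds drawn double on the right show a bond order of 1.37 for C7-C1, a bond order of 1.38 for C9-C2 and a bond order of 1.45 for C4-C8. The three drawn double on the left show a bond order of 1.46 for C1-C9, a bond order of 1.39 for C2-C4 and a bond order of 1.37 for C8-C5. And the two bonds to H7? They stand at a bond order of 0.45 for H7-C7 and a bond order of 0.46 for H7-C5. How much of the journey does that make? H7-C7 stands at 52% of its change in bond order, and H7-C5 stands at 48% of its change in bond order. On average the two forming and breaking bonds stand at 50% of their change in bond order. Where does that put the saddle point? The blind forecast that the transition state would be central holds: the saddle point is central.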